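`FC(F)(F)c1ccc(/[CH:7]=[CH:1]/[CH2:4][SiH3:9])cc1>>FC(F)(F)c1ccc([C@@H:7]([CH:1]=[CH2:4])[SiH3:9])cc1`

`COC/[CH:7]=[CH:1]/[CH2:4][SiH3:9]>>COC[C@H:7]([CH:1]=[CH2:4])[SiH3:9]`

The two reactions drawn here belong to one class: read from left to right, each is a 1,3-silyl shift of an allylsilane.

What stays the same in both reactions is the reacting core. Each reactant is an allylsilane with a chain of three carbons: C7 is joined to C1 by a double bond, C1 is joined to C4 by a single bond, and C4 is a methylene carbon that holds the silyl group through Si9. The bond changes are also shared. The Si9-C7 bond forms and the Si9-C4 bond breaks. C4-C1 rises to a double bond, and C1-C7 drops to a single bond.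

One group is changed, and it stands directly on C7, an atom that gains a bond. In the 4-(trifluoromethyl)phenyl member, C7 carries a benzene ring, with the trifluoromethyl group on the ring carbon opposite the point of attachment. In the methoxymethyl member, C7 carries a methylene carbon bonded to the oxygen of a methoxy group.

Each product is again a silane, now with Si9 on C7. There, C7 bears one hydrogen, the changed group and a vinyl group made up of C1 and C4. C7 is a stereocentre, drawn with a single configuration in each product.

No structure is optimised anew in the solvent model: the geometries are the gas-phase ones; a barrier means, for both members, the height above the reactant at its lowest located minimum; two barriers that lie 1.0 kcal/mol or less apart count as too close to call; the numbers compared are electronic energies at B3LYP-D3(BJ)/def2-SVP.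

The 4-(trifluoromethyl)phenyl member's barrier stands at 47.5 kcal/mol and the methoxymethyl member's at 49.2 kcal/mol in the gas phase; the 4-(trifluoromethyl)phenyl member's is the lower by 1.7 kcal/mol.

The 4-(trifluoromethyl)phenyl member comes to a barrier of 46.4 kcal/mol in a conductor-like polarizable continuum model of acetonitrile, the methoxymethyl member to one of 49.6 kcal/mol; the gap is 3.2 kcal/mol, and the lower barrier is the 4-(trifluoromethyl)phenyl member's.

The change from the gas phase to the conductor-like model of acetonitrile moves the 4-(trifluoromethyl)phenyl member's barrier by -1.1 kcal/mol and the methoxymethyl member's by +0.4 kcal/mol; the gap, the methoxymethyl member's barrier less the 4-(trifluoromethyl)phenyl member's, goes from +1.7 kcal/mol to +3.2 kcal/mol: a move of 1.5 kcal/mol.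

Across 257 counted pairs of 198 reactions in this class, the median size of a barrier's move is 1.1 kcal/mol, that of a gap's move 0.3 kcal/mol; 0.9 kcal/mol or less is the move of eight gaps in ten; the order that is called in the gas phase, in 166 pairs, stands in the conductor-like model of acetonitrile in 160, is turned round in none and is too close to call in 6; this pair is one of those counted.

As for a further pair of this class, carry the gap over from the gas phase to the conductor-like model of acetonitrile unchanged and allow 0.9 kcal/mol, which covers eight cases of ten; a single barrier is another matter: its median move, 1.1 kcal/mol, is at least twice the gap's, 0.3 kcal/mol; these numbers leave aside how near the continuum model comes to the truth.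

This pair's gap moves by 1.5 kcal/mol, beyond the allowance of 0.9 kcal/mol; the order of the two holds, with the 4-(trifluoromethyl)phenyl member the lower in the gas phase as in the conductor-like model of acetonitrile.

How often such an estimate holds was counted on some computed cases of the class; for further cases it may hold less often.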